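The bonds to be made and broken can be read from the labels of `C[C@@H:3]1[O:2][CH:8]=[C:9]1c1ccoc1>>C/[CH:3]=[C:9](/c1ccoc1)[CH:8]=[O:2]`. One bond breaks outright: O2-C3, the single bond between the ring oxygen and the carbon that bears the methyl group. The other three changes are changes of order between atoms that stay bonded: O2-C8 rises to a double bond, C9-C3 rises to a double bond, and C8-C9 drops to a single bond. The reactant is an oxete, a four-membered ring of O2, C3, C8 and C9, with the ring's double bond between C8 and C9. C3 bears the methyl group and one hydrogen and is the stereocentre of the reactant; C8 bears one hydrogen; C9 bears a furan ring. The furan ring and the methyl group keep their places on C9 and C3 on both sides of the arrow, and no hydrogen moves. Reactant and product are isomers, and neither carries a formal charge. Counting neighbours gives the same picture atom by atom: C3 goes from four neighbours to three and O2 from two to one, whereas C8 and C9 keep three each. Two curved arrows write the whole change: the pair of O2-C3 moves into C9-C3, and the second pair of C8-C9 moves into O2-C8. Cutting O2-C3 opens the ring, so the product is an open chain. In it, C8 is an aldehyde carbon with O2 as its carbonyl oxygen, and C9-C3 is a carbon-carbon double bond conjugated with that carbonyl group. C3 has become an alkene carbon, and the product as drawn has the methyl group on the same side of C9-C3 as C8, with the furan ring opposite. How high is the barrier to this ring opening? No structure was relaxed in a solvent: each number there rests on single points at the gas-phase geometries and is set against the gas phase; energies are electronic, at B3LYP-D3(BJ)/def2-SVP, the barrier counted from the minimum at the reactant end of the path; 0.5 kcal/mol or less counts as about the same. The calculation assigns the step a barrier of 28.6 kcal/mol in the gas phase. For acetonitrile, the conductor-like model lowers the barrier by 1.6 kcal/mol; SMD lowers it by 1.5 kcal/mol. For toluene, the conductor-like model lowers the barrier by 0.8 kcal/mol; SMD lowers it by 0.8 kcal/mol. In the conductor-like model the barrier comes out 0.8 kcal/mol lower in acetonitrile than in toluene. Charges are IAO charges. The labelled atoms are O2, C3, C8 and C9, the ring atoms of the reactant as drawn: O2-C3 breaks, O2-C8 and C9-C3 rise to double bonds, and C8-C9 drops to a single bond. At the transition state the labelled atoms bear 0.20 e more charge, signs aside, than at the reactant end of the path. Take 100 steps computed alike whose labelled atoms bear over 0.10 e more charge, signs aside, at the transition state: acetonitrile in the conductor-like model lowers the barrier in 64 of them, leaves it about the same in 20 and raises it in 16; this step is among the 64 with the lower barrier; in SMD acetonitrile lowers this step's barrier.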